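`CCOC(=O)C[N:1](C)C.[CH3:5][Br:8]`

N1 carries two methyl groups and a methylene, and that methylene bears the ethyl ester group. C5 is the carbon of a methyl group, and it bears Br8. The reaction as drawn is `CCOC(=O)C[N:1](C)C.[CH3:5][Br:8]>>CCOC(=O)C[N+:1](C)(C)[CH3:5].[Br-:8]`. N1-C5 forms and C5-Br8 breaks. The product side has a formal positive charge on N1 and a free bromide ion. As drawn, from left to right, this step is a Menshutkin reaction (an amine with an alkyl halide).

What should these structures lead a reader to foresee? The forecaster pictured N1 attacking C5 from the side opposite Br8. It reasoned that the ester group would draw electron density away from N1 and make it a poorer nucleophile than a plain trialkylamine. The forecaster judged that the small groups on N1 would leave the approach easy. The barrier should be typical of an amine methylation in a polar medium, and it should be nudged upward by the ester group. The forecaster expected the medium to carry the reaction downhill, with the solvated ions below the neutral pair. It thought the gain should be smaller than for a more basic amine.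

How high is the climb, then? Energies are given in electronic energy at ωB97M-V/def2-TZVP//B3LYP-D3(BJ)/ma-def2-SVP (with p functions on hydrogen) in a conductor-like polarizable continuum model of acetonitrile, unless something else is named, and a barrier is counted from the separated molecules; the geometries were optimised in that medium too. For the attack of N1 on C5 the calculation finds a barrier of 10.8 kcal/mol in electronic energy above the separated molecules at ωB97M-V/def2-TZVP//B3LYP-D3(BJ)/ma-def2-SVP (with p functions on hydrogen) in a conductor-like polarizable continuum model of acetonitrile. As to the height of that climb, the blind forecast of 22.0 kcal/mol for the barrier in electronic energy above the separated molecules at ωB97M-V/def2-TZVP//B3LYP-D3(BJ)/ma-def2-SVP (with p functions on hydrogen) in a conductor-like polarizable continuum model of acetonitrile lies 11.2 kcal/mol over the calculated value.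

What becomes of that figure in other kinds of energy? Zero-point energy is the vibrational energy that a molecule keeps even in its lowest vibrational state. Counting it in yields a barrier of 12.3 kcal/mol in electronic energy with zero-point energy above the separated molecules at ωB97M-V/def2-TZVP//B3LYP-D3(BJ)/ma-def2-SVP (with p functions on hydrogen) in a conductor-like polarizable continuum model of acetonitrile. Enthalpy comes next, with a barrier of 12.1 kcal/mol in enthalpy above the separated molecules at ωB97M-V/def2-TZVP//B3LYP-D3(BJ)/ma-def2-SVP (with p functions on hydrogen) in a conductor-like polarizable continuum model of acetonitrile. The harmonic treatment then brings a barrier of 22.8 kcal/mol in free energy (harmonic, 1 atm) above the separated molecules at ωB97M-V/def2-TZVP//B3LYP-D3(BJ)/ma-def2-SVP (with p functions on hydrogen) in a conductor-like polarizable continuum model of acetonitrile. Its counterpart for the other standard state is a barrier of 20.9 kcal/mol in free energy (harmonic, 1 M) above the separated molecules at ωB97M-V/def2-TZVP//B3LYP-D3(BJ)/ma-def2-SVP (with p functions on hydrogen) in a conductor-like polarizable continuum model of acetonitrile. The treatment of the low modes gives a barrier of 23.6 kcal/mol in free energy (low modes after Grimme, 1 atm) above the separated molecules at ωB97M-V/def2-TZVP//B3LYP-D3(BJ)/ma-def2-SVP (with p functions on hydrogen) in a conductor-like polarizable continuum model of acetonitrile. With the standard state changed as well, the saddle point stands at a barrier of 21.7 kcal/mol in free energy (low modes after Grimme, 1 M) above the separated molecules at ωB97M-V/def2-TZVP//B3LYP-D3(BJ)/ma-def2-SVP (with p functions on hydrogen) in a conductor-like polarizable continuum model of acetonitrile.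

What do other functionals make of the same structures? The barrier in electronic energy above the separated molecules in a conductor-like polarizable continuum model of acetonitrile, always with the saddle point and the minima on both sides as optimised at B3LYP-D3(BJ)/ma-def2-SVP (with p functions on hydrogen), comes to 5.4 kcal/mol at B3LYP-D3(BJ)/ma-def2-SVP (with p functions on hydrogen), 6.2 kcal/mol at B3LYP-D3(BJ)/def2-TZVP, 10.9 kcal/mol at ωB97X-D/def2-TZVP and 10.8 kcal/mol at ωB97M-V/def2-TZVP.

What remains on the barrier is the surrounding medium. Going from the gas phase to a conductor-like polarizable continuum model of acetonitrile at B3LYP-D3(BJ)/ma-def2-SVP (with p functions on hydrogen), both on the geometries optimised in a conductor-like polarizable continuum model of acetonitrile, in electronic energy, lowers the barrier, counted from the separated molecules, by 7.0 kcal/mol. Next, going from the gas phase to a conductor-like polarizable continuum model of dichloromethane at B3LYP-D3(BJ)/ma-def2-SVP (with p functions on hydrogen), both on the geometries optimised in a conductor-like polarizable continuum model of acetonitrile, in electronic energy, lowers the barrier, counted from the separated molecules, by 6.2 kcal/mol. Finally, going from the gas phase to a conductor-like polarizable continuum model of water at B3LYP-D3(BJ)/ma-def2-SVP (with p functions on hydrogen), both on the geometries optimised in a conductor-like polarizable continuum model of acetonitrile, in electronic energy, lowers the barrier, counted from the separated molecules, by 7.2 kcal/mol.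

Where does the step lead? The path closes with a -23.6 kcal/mol reaction energy in electronic energy between the minima at the two ends of the path at ωB97M-V/def2-TZVP//B3LYP-D3(BJ)/ma-def2-SVP (with p functions on hydrogen) in a conductor-like polarizable continuum model of acetonitrile. Its two ends also carry a -25.0 kcal/mol reaction energy in electronic energy between the minima at the two ends of the path at B3LYP-D3(BJ)/ma-def2-SVP (with p functions on hydrogen) in a conductor-like polarizable continuum model of acetonitrile. The two sides have a -21.3 kcal/mol reaction energy in electronic energy between the separate, relaxed molecules of the two sides at ωB97M-V/def2-TZVP//B3LYP-D3(BJ)/ma-def2-SVP (with p functions on hydrogen) in a conductor-like polarizable continuum model of acetonitrile. On the energy of the whole step, the blind forecast of -18.0 kcal/mol for the reaction energy in electronic energy between the separate, relaxed molecules of the two sides at ωB97M-V/def2-TZVP//B3LYP-D3(BJ)/ma-def2-SVP (with p functions on hydrogen) in a conductor-like polarizable continuum model of acetonitrile lies 3.3 kcal/mol over the calculated value.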